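What the forecaster could see was the pair of structures and the bonds that change, with the level and the medium named; it could see no number of the calculation. The step as drawn is `Fc1ccc([C:7](=[O:3])/[CH:2]=[C:9](/C(F)(F)F)[O:6][SiH3:4])cc1>>Fc1ccc(/[C:7]([O:3][SiH3:4])=[CH:2]/[C:9](C(F)(F)F)=[O:6])cc1`. As drawn, from left to right, this step is a 1,5-shift of a silyl group between the two oxygens of a silyl enol ether of a 1,3-dicarbonyl compound. On the left, silicon is bonded to O6, and O6 is bonded to C9, the carbon that bears the trifluoromethyl group. O3 is the carbonyl oxygen on C7, the carbon that bears the fluorophenyl ring. C2 carries one hydrogen and stands between C7 and C9. On the right, silicon is bonded to O3, and O6 is the carbonyl oxygen on C9. Silicon carries three hydrogens on both sides. O3-Si4 forms and O6-Si4 breaks. C7-C2 rises to a double bond and C9-O6 rises to a double bond, while O3-C7 drops to a single bond and C2-C9 drops to a single bond. Nothing in the drawing gives a height for the barrier, a distance at the transition state, or the distance each bond has travelled there.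

From these structures the forecaster pictured silicon bridging the two oxygens in a pentacoordinate arrangement, with both oxygens roughly apical. The forecaster reasoned that exchange at a silicon with only hydrogens on it should be facile. It reasoned that the main cost of the barrier would be the electronic reorganisation of the pi system. The forecaster argued that the two ends would differ. It expected the aryl ring to give up its conjugation with a carbonyl, and it expected the trifluoromethyl group to end up on a ketone carbonyl. The forecaster expected the product to lie somewhat above the reactant. Both distances to silicon should be those of a bridge with two partial bonds, and the forming bond to O3 should be a little shorter than the breaking bond to O6. The forecaster judged that the geometry would be near the midpoint of the exchange, and that the position would be central.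

The calculation locates a saddle point with a single imaginary frequency of 238i cm-1, and the path runs in one stage. O3-Si4 makes up 52% of the stretching of the two forming and breaking bonds in the imaginary mode, and O6-Si4 makes up 48% of the stretching of the two forming and breaking bonds in the imaginary mode.

The distances come next. The two ends of the path carry O6-Si4 at 1.72 Å at the reactant end of the path and O3-Si4 at 1.72 Å at the product end of the path. The optimised structure of the saddle point has O3-Si4 at 1.92 Å at the transition state; the forecast of 1.93 Å for O3-Si4 is 0.01 Å longer than the calculated value and counts as a hit. The bond to the other oxygen is computed with O6-Si4 at 1.91 Å. The forecast of 1.99 Å for O6-Si4 is 0.08 Å longer than the calculated value and counts as a hit. O3-Si4 at the transition state, 1.92 Å, and O6-Si4, 1.91 Å, are about the same.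

Bond orders take the question from distances to electrons. By bond order is meant the Wiberg bond order in the IAO basis, by charge the IAO charge, at B3LYP-D3(BJ)/def2-SVP. The two bonds to silicon show a bond order of 0.46 for O3-Si4 at the transition state and a bond order of 0.46 for O6-Si4. Along the carbon chain the structure has a bond order of 1.27 for C7-C2 and a bond order of 1.43 for C2-C9. The two carbon-oxygen bonds stand at a bond order of 1.37 for C9-O6 and a bond order of 1.39 for O3-C7.

The charges on the three exchanging atoms can be followed as well. The first oxygen appears as O3 with a charge of -0.44 e at the reactant end of the path and O3 with a charge of -0.47 e at the transition state. Its partner appears as O6 with a charge of -0.51 e at the reactant end of the path and O6 with a charge of -0.46 e at the transition state. For silicon the calculation has Si4 with a charge of 0.87 e at the reactant end of the path and Si4 with a charge of 0.85 e at the transition state.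

How far has each bond to silicon come at the saddle point? O3-Si4 has made 59% of its change in bond order, and O6-Si4 has made 40% of its change in bond order. The two forming and breaking bonds have made 50% of their change in bond order on average. The blind forecast that the transition state would be central holds: this is a central transition state.

That leaves the height of the climb. Energies are given in electronic energy at ωB97M-V/def2-TZVP//B3LYP-D3(BJ)/def2-SVP in the gas phase, unless something else is named, and a barrier is counted from the minimum at the reactant end of the path. A continuum medium can be laid over the structures of the path. Going from the gas phase to the SMD (solvation model based on density) continuum model of toluene at B3LYP-D3(BJ)/def2-SVP, in electronic energy, moves the barrier, counted from the reactant at its lowest located minimum, by 0.6 kcal/mol, which counts as about the same. Going from the gas phase to the SMD (solvation model based on density) continuum model of acetonitrile at B3LYP-D3(BJ)/def2-SVP, in electronic energy, lowers the barrier, counted from the reactant at its lowest located minimum, by 1.4 kcal/mol. Across five density functionals, on the geometries optimised at B3LYP-D3(BJ)/def2-SVP, the saddle point's and those of the minima on both sides, the barrier in electronic energy above the minimum at the reactant end of the path in the gas phase comes to 5.8 kcal/mol at B3LYP-D3(BJ)/def2-SVP, 6.8 kcal/mol at M06-2X/def2-TZVP, 4.4 kcal/mol at PBE0-D3(BJ)/def2-SVP, 6.2 kcal/mol at ωB97X-D/def2-SVP and 5.7 kcal/mol at ωB97M-V/def2-TZVP. The blind forecast of 15.0 kcal/mol for the barrier in electronic energy above the minimum at the reactant end of the path at ωB97M-V/def2-TZVP//B3LYP-D3(BJ)/def2-SVP in the gas phase lies 9.3 kcal/mol over the calculated value.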